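`C=[C:3]([O:7]C)[C:1](O)=[C:4](O)O`

A methoxy group on C3, a hydroxyl group on C1 and two hydroxyl groups on C4 are what the drawing puts on the reacting atoms of `C=[C:3]([O:7]C)[C:1](O)=[C:4](O)O>>C=[C:3]=[C:1](O)[C:4](O)(O)[O:7]C`. The class of this step gathers steps that start from one molecule, drawn from two public data sets and recomputed at one level, in each of which, as here, a carbon-oxygen bond forms, a carbon-oxygen bond breaks, a carbon-carbon single bond becomes a double bond and a carbon-carbon double bond becomes a single bond. Membership goes by the changing bonds and by which of them share an atom, not by what else the molecule bears; the largest member has 10 non-hydrogen atoms.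

The reactant, `C=[C:3]([O:7]C)[C:1](O)=[C:4](O)O`, is a chain of four carbons with two carbon-carbon double bonds: a methylene carbon doubly bonded to C3, C3 singly bonded to C1, and C1 doubly bonded to C4. O7 links C3 to a methyl group. The C3-C1 single bond stands between the two double bonds, and C4 is the far end of the chain. None of C3, C1 and C4 carries a hydrogen. O7 and C4 share no bond in the reactant, and two carbons, C3 and C1, lie between them along the chain.

In this step the C4-O7 bond forms and the C3-O7 bond breaks, which puts the methoxy group on a new carbon. C4-C1 drops to a single bond and C1-C3 rises to a double bond. At the saddle point C3, C1, C4 and O7 form a ring of four atoms. New in the product, `C=[C:3]=[C:1](O)[C:4](O)(O)[O:7]C`, are two consecutive carbon-carbon double bonds, running from the methylene carbon through C3 to C1. C3 now bears no oxygen, C1 bears its hydroxyl group, and C4 is a saturated carbon with two hydroxyl groups and the methoxy group.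

In this class one molecule passes through the saddle point; its barriers here are measured from the minimum at the reactant end of the path, at B3LYP-D3(BJ)/def2-SVP, on that level's own geometries and harmonic frequencies, the gas ideal at 1 atm, 298.15 K. The Gibbs free energy of activation is the electronic barrier plus the changes in zero-point energy and thermal enthalpy, plus the entropy term, which is minus the temperature times the change in entropy. In electronic energy the barrier is 68.4 kcal/mol, in free energy 66.1 kcal/mol: this step's correction comes to -2.3 kcal/mol. Among 284 steps of this class the correction runs from -3.3 kcal/mol to -0.7 kcal/mol in four cases of five, with -2.2 kcal/mol as its median; the step told here lies inside that range. The rule to carry over: electronic barrier less 2.2 kcal/mol gives the barrier in free energy, within 1.5 kcal/mol for at least four in five counted steps. On this step the rule predicts 66.2 kcal/mol, the calculation finds 66.1 kcal/mol, 0.1 kcal/mol away, inside the margin.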